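Put yourself where the forecaster stood, with nothing in front of you but this: `COC(=O)[N-:7][N+:5](C)=[CH2:4].N#CC[C:9]#[CH:8]>>COC(=O)[N:7]1[N:5](C)[CH2:4][C:9](CC#N)=[CH:8]1`.

As drawn, from left to right, this step is a 1,3-dipolar cycloaddition of an azomethine imine to an alkyne. Partner A is `[CH2:4]=[N+:5](C)[N-:7]C(=O)OC`, which bears C4, N5 and N7, and partner B is `[CH:8]#[C:9]CC#N`, which bears C8 and C9.

What catches the eye first? The forecaster reasoned that the ester group would draw charge away from N7 and, mistakenly, that this would make it the less nucleophilic end of partner A; in an azomethine imine the terminal nitrogen is the more nucleophilic end. Now read the rest off the drawing. C4 is the methylene end, N5 in the middle carries the methyl group, C9 carries the cyanomethyl group, and C8 is the terminal carbon. C4-C9 and N7-C8 are the two new bonds. The drawn product holds a five-membered ring.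

What should that do to the lengths at the saddle point? The forecaster expected C4-C9 to be the shorter of the two forming bonds, with N7-C8 trailing it. It also expected the cyanomethyl group on C9 to get in the way somewhat, so C4-C9 should stay clearly longer than a finished bond.

And the climb? The forecaster judged partner A a stabilised species and partner B only weakly activated. It reasoned that the alkyne would have to bend on the way up, and that counting from the complex would add to the barrier. The forecaster pictured the transition state as central, roughly midway between the two ends of the path.

Now to the calculation, and to the carbon end of the ring. The optimised structure has C4-C9 at 2.35 Å at the transition state. The forecast of 2.20 Å for C4-C9 proved 0.15 Å too short, which counts as a hit.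

What about the nitrogen end? Here the saddle point shows N7-C8 at 2.19 Å. The forecast of 2.50 Å for N7-C8 proved 0.31 Å too long. The guess that C4-C9 would be the shorter of the two forming bonds does not hold.

For scale, the path finishes with C4-C9 at 1.51 Å at the product end of the path and N7-C8 at 1.40 Å.

Lengths give you one view of the saddle point, and bond orders give you another. By bond order is meant the Wiberg bond order in the IAO basis, by charge the IAO charge, at B3LYP-D3(BJ)/def2-SVP. The structure carries a C4-C9 bond order of 0.26 at the transition state and an N7-C8 bond order of 0.28. The same view takes in a C4-N5 bond order of 1.45 and a C9-C8 bond order of 2.55.

How far along the way is that? C4-C9 has covered 26% of the way to its product bond order, and N7-C8 has covered 25% of the way to its product bond order. The two forming bonds have made 25% of their change in bond order on average. The blind forecast that the transition state would be central does not hold: this is an early transition state.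

Does charge cross between the partners on the way there? Partner A has given up 0.08 e of charge at the transition state, and partner B has taken up 0.08 e of charge at the transition state. The frontier orbitals come next. The gap from the HOMO of partner B to the LUMO of partner A at B3LYP-D3(BJ)/def2-SVP, 6.5 eV, is larger than the gap from the HOMO of partner A to the LUMO of partner B at B3LYP-D3(BJ)/def2-SVP, 6.1 eV.

What does the whole path look like? The path runs in one stage. Now you can put energies on it. What follows is electronic energy at ωB97M-V/def2-TZVP on geometries from B3LYP-D3(BJ)/def2-SVP in the gas phase, with each barrier counted from the complex of the two partners, wherever nothing else is named.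

Where does the path finish? The calculation gives a reaction energy that comes to -61.0 kcal/mol in electronic energy between the minima at the two ends of the path at ωB97M-V/def2-TZVP//B3LYP-D3(BJ)/def2-SVP in the gas phase.

And how high is the climb on the way there? One set of structures, the saddle point and the minima on both sides as optimised at B3LYP-D3(BJ)/def2-SVP, gives a barrier in electronic energy above the complex of the two partners in the gas phase of 10.0 kcal/mol at B3LYP-D3(BJ)/def2-SVP, 11.9 kcal/mol at M06-2X/6-31G(d), 13.7 kcal/mol at M06-2X/def2-TZVP, 8.2 kcal/mol at PBE0-D3(BJ)/def2-SVP and 12.9 kcal/mol at ωB97M-V/def2-TZVP. The blind forecast of 14.0 kcal/mol for the barrier in electronic energy above the complex of the two partners at ωB97M-V/def2-TZVP//B3LYP-D3(BJ)/def2-SVP in the gas phase proved 1.1 kcal/mol too high, which counts as a hit.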